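The forecaster could see the two structures and the bonds that change, and it could see none of the calculation's numbers, neither an energy nor a length nor a charge. The step on the page is `[N-:5]=[N+:8]=[O:1].CC(=O)N(C)[CH:7]=[CH2:9]>>CC(=O)N(C)[C@@H:7]1[N:5]=[N:8][O:1][CH2:9]1`. As drawn, from left to right, this step is a 1,3-dipolar cycloaddition of nitrous oxide to an alkene. Here partner A is `[N-:5]=[N+:8]=[O:1]`, which bears O1, N5 and N8, and partner B is `[CH2:9]=[CH:7]N(C)C(C)=O`, which bears C7 and C9. Reading the drawing, N8 stands in the middle of partner A, with O1 and N5 at its two ends. C9 is the methylene end of the double bond in partner B, and C7 carries the amide nitrogen. Two new bonds form, O1-C9 and N5-C7, and the product holds a five-membered ring made of O1, N8, N5, C7 and C9.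

The forecaster judged partner A to be a reluctant reagent. It reasoned that the linear molecule must bend substantially to reach the ring. The forecaster expected the amide nitrogen to push electron density into the double bond and make C9 the more nucleophilic end. In the forecaster's view N5 was the more electrophilic end of partner A, so joining it to C7 should be the less complementary pairing. The forecaster concluded that this pairing should make the climb harder than in the other orientation. The forecaster reasoned that nitrogen was the better partner for carbon, so N5-C7 should be the shorter contact at the transition state. It expected O1-C9 to trail as the longer one. The forecaster concluded that the transition state would be central, since the reaction should be only modestly exothermic and partner A should distort considerably.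

Now to the optimised structures. The path runs in one stage, and the saddle point carries a single imaginary frequency of 477i cm-1. Of the stretching of the two forming bonds in the imaginary mode, O1-C9 makes up 58%. Take the nitrogen end of the new ring, where the saddle point has N5-C7 measuring 2.06 Å at the transition state. The forecast of 2.05 Å for N5-C7 is 0.01 Å shorter than the calculated value and counts as a hit. The finished ring then has N5-C7 measuring 1.50 Å at the product end of the path. At the oxygen end, the saddle point has O1-C9 measuring 1.96 Å at the transition state. The forecast of 2.35 Å for O1-C9 is 0.39 Å longer than the calculated value. The guess that N5-C7 would be the shorter contact at the transition state does not hold: O1-C9 is the shorter one. The finished ring then has O1-C9 measuring 1.43 Å at the product end of the path.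

Energies come next, and a word is needed on what they mean: unless something else is named, an energy here is an enthalpy at M06-2X/def2-TZVP on geometries from B3LYP-D3(BJ)/def2-SVP in the gas phase and a barrier is counted from the complex of the two partners. The overall balance of the step comes to a 0.2 kcal/mol reaction energy between the minima at the two ends of the path, in enthalpy at M06-2X/def2-TZVP//B3LYP-D3(BJ)/def2-SVP in the gas phase. The bill for reshaping the molecules begins with 40.2 kcal/mol of electronic energy to distort partner A into its transition-state shape at B3LYP-D3(BJ)/def2-SVP in the gas phase. Partner B asks for 9.6 kcal/mol of electronic energy to distort partner B into its transition-state shape at B3LYP-D3(BJ)/def2-SVP in the gas phase. Against that bill stands an electronic interaction energy of -22.5 kcal/mol between the two distorted partners at the transition state at B3LYP-D3(BJ)/def2-SVP in the gas phase. One figure for the climb is a 27.4 kcal/mol barrier above the separated molecules, in electronic energy at B3LYP-D3(BJ)/def2-SVP in the gas phase. The other figure is a 37.5 kcal/mol barrier above the complex of the two partners, in enthalpy at M06-2X/def2-TZVP//B3LYP-D3(BJ)/def2-SVP in the gas phase. The blind forecast of 29.5 kcal/mol for the barrier in enthalpy above the complex of the two partners at M06-2X/def2-TZVP//B3LYP-D3(BJ)/def2-SVP in the gas phase lies 8.0 kcal/mol under the calculated value.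

A look at the frontier orbitals places the HOMO of partner B at -6.2 eV at B3LYP-D3(BJ)/def2-SVP and the LUMO of partner A at -0.5 eV at B3LYP-D3(BJ)/def2-SVP. The gap from the HOMO of partner A to the LUMO of partner B at B3LYP-D3(BJ)/def2-SVP, 9.0 eV, is larger than the gap from the HOMO of partner B to the LUMO of partner A at B3LYP-D3(BJ)/def2-SVP, 5.7 eV. For what follows, charges are IAO charges and bond orders are Wiberg bond orders in the IAO basis, at B3LYP-D3(BJ)/def2-SVP. On that count, partner A has taken up 0.21 e of charge at the transition state.

How far have the bonds come at the saddle point? The bond order of O1-C9 at the transition state, 0.42, and that of N5-C7, 0.41, are about the same. Among the bonds already drawn in the two partners, the structure carries a bond order of 1.34 for O1-N8 at the transition state, a bond order of 1.39 for C9-C7 and a bond order of 2.08 for N5-N8. The two forming bonds have made 44% of their change in bond order on average. The blind forecast that the transition state would be central holds: the saddle point is central.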